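In `CO[C@H]1[C@H](C=O)[C@@:3]2(C)[N:2]=[N:7][C@@H:5]1[N:8]=[N:9]2>>CO[C@H]1[C@H](C=O)[C:3](C)=[N:2][N:7]=[CH:5]1.[N:8]#[N:9]` the bonds to be broken are C3-N9 and N8-C5, and no bond has to form between atoms that start apart. The step drawn here, read from left to right, is a retro-Diels-Alder loss of dinitrogen from the bicyclic adduct of an azine and an alkene. The reactant `CO[C@@H]1[C@H:5]2[N:8]=[N:9][C@:3](C)([N:2]=[N:7]2)[C@H]1C=O` has two bridgehead carbons, C3 and C5, linked by three two-atom bridges, and its three rings are six-membered. One bridge is the doubly bonded pair N2 and N7, with N2 on C3 and N7 on C5; a second is the doubly bonded pair N8 and N9, with N9 on C3 and N8 on C5. The third bridge consists of two saturated ring carbons: the one on C3 carries a formyl group, the one on C5 a methoxy group. C3 bears a methyl group and C5 a hydrogen. Breaking C3-N9 and N8-C5 releases N8 and N9 as dinitrogen, `[N:8]#[N:9]`, with N9-N8 a triple bond. In `CO[C@@H]1[CH:5]=[N:7][N:2]=[C:3](C)[C@H]1C=O` C3-N2 rises to a double bond, C5-N7 rises to a double bond and N7-N2 drops to a single bond, leaving one six-membered ring in which C3 and C5 each have three neighbours. On geometries from B3LYP-D3(BJ)/def2-SVP throughout: electronic energies in the gas phase, with barriers from the reactant at its lowest located minimum. This step's barrier reads 9.2 kcal/mol at B3LYP/def2-SVP and 9.5 kcal/mol at B3LYP-D3(BJ)/def2-SVP, a move by +0.3 kcal/mol. For that change the class's median is +0.3 kcal/mol over 376 steps computed alike; eight of ten lie between +0.1 kcal/mol and +0.6 kcal/mol; this step lies inside that span. The class's median move is small, +0.3 kcal/mol, so it is the allowance that counts; for a next step computed alike expect the barrier at B3LYP-D3(BJ)/def2-SVP within 0.3 kcal/mol of its barrier at B3LYP/def2-SVP plus the class's median: the sum lay that near in eight of ten or more of the steps counted. If nothing is added, this step's barrier at B3LYP/def2-SVP is 0.3 kcal/mol off the one at B3LYP-D3(BJ)/def2-SVP; adding the median gives 9.5 kcal/mol and leaves 0.0 kcal/mol: within the allowance. The 376 steps counted do not include this step.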